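In `CC(=O)[N-:7][N+:4](C)=[CH2:9].C/[CH:8]=[CH:2]/C#N>>CC(=O)[N:7]1[N:4](C)[CH2:9][C@@H:8](C)[C@@H:2]1C#N`, C9-C8 and N7-C2 have to form and C9-N4 and C8-C2 each drop to a single bond: how large is the barrier of this step, and what margin does a further step of its class need?

The step drawn here, read from left to right, is a 1,3-dipolar cycloaddition of an azomethine imine to an alkene.

The dipole `[CH2:9]=[N+:4](C)[N-:7]C(C)=O` is a chain of three atoms: N7, N4 and C9. N7 carries the formal negative charge and an acetyl group, bonded through its carbonyl carbon. N4, the middle atom, carries the formal positive charge and a methyl group, and C9 is a methylene end with two hydrogens. The alkene `C/[CH:8]=[CH:2]/C#N` has one hydrogen on each of its two carbons. C8 also bears a methyl group and C2 a cyano group, and these two groups stand trans to each other as drawn.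

The product `CC(=O)[N:7]1[C@@H:2](C#N)[C@H:8](C)[CH2:9][N:4]1C` has a new five-membered ring of N7, N4, C9, C8 and C2, and it carries no formal charges. In that ring, N7 bears the acetyl group and N4 the methyl group. C8 and C2 are new stereocentres: C8 bears a methyl group and one hydrogen, and C2 a cyano group and one hydrogen.

The two barriers told here count from the separated molecules; in this class two molecules meet at the saddle point; all at B3LYP-D3(BJ)/def2-SVP, geometries and harmonic frequencies too, as ideal gases at 298.15 K and 1 atm each. This step's numbers are for its exo transition state. The Gibbs free energy of activation is the electronic barrier plus the changes in zero-point energy and thermal enthalpy, plus the entropy term, which is minus the temperature times the change in entropy. This step's barrier is 6.0 kcal/mol in electronic energy and 20.5 kcal/mol in free energy: a correction of +14.5 kcal/mol. At the saddle point the two partners travel and tumble as one body; the free motion that is lost shows in the entropy term, +13.7 kcal/mol by itself. 101 steps of the class are counted: their median correction is +14.6 kcal/mol, and four of five run from +13.8 kcal/mol to +15.4 kcal/mol; this step's correction lies inside that range. For a further step of the class: its electronic barrier plus 14.6 kcal/mol, margin 0.8 kcal/mol: enough in at least four of five counted steps. Here: 6.0 kcal/mol plus 14.6 kcal/mol makes 20.6 kcal/mol, against 20.5 kcal/mol computed: 0.1 kcal/mol apart, inside the margin.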